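The phenoxy member: `c1ccc(O[C:4](/[CH:6]=[CH:9]\[CH:7]=[CH2:8])=[CH2:2])cc1>>c1ccc(O[C:4]2=[CH:6][CH:9]=[CH:7][CH2:8][CH2:2]2)cc1`. The carbamoyl member: `NC(=O)[C:4](/[CH:6]=[CH:9]\[CH:7]=[CH2:8])=[CH2:2]>>NC(=O)[C:4]1=[CH:6][CH:9]=[CH:7][CH2:8][CH2:2]1`. The pair shown is made of two reactions of a single class: from left to right as drawn, a 6 pi electrocyclic ring closure each time.

The single change between the two structures lies on C4: the phenoxy member carries a phenoxy group there, joined through its oxygen, and the carbamoyl member a carbamoyl group, joined through its carbonyl carbon. Apart from that group, one account serves both reactions. The left-hand side of each is an open carbon chain with three double bonds, C4-C2, C9-C6 and C8-C7, and with a methylene end at C2 and another at C8. The right-hand side of each is a six-membered carbon ring with two double bonds in it. The new bond is C8-C2, which closes the ring and joins the two methylene ends of the chain as neighbouring ring carbons. C7-C9 rises to a double bond, and C6-C4 rises to a double bond. C8-C7, C9-C6 and C4-C2 are double bonds on the left-hand side and each drops to a single bond; no bond breaks as drawn. On both sides of both reactions the changed group stands on C4, an atom whose bonds change, and C4 is bonded to C2, one end of the new bond.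

For both members the reaction energy is taken between the reactant and the product, each at its lowest located minimum, right-hand side less left-hand side; a difference of 1.0 kcal/mol or less is too close to call; above that, the lower reaction energy is the more negative or less positive one; reactants and products keep their gas-phase structures, and the solvent model is applied to these in a single-point calculation; the reaction energies compared are electronic ones, from the single level B3LYP-D3(BJ)/def2-SVP. In the gas phase, -19.0 kcal/mol is computed as the reaction energy of the phenoxy member, -21.9 kcal/mol as that of the carbamoyl member; the two differ by 2.9 kcal/mol, with the carbamoyl member the lower. The phenoxy member's reaction energy in a conductor-like polarizable continuum model of toluene amounts to -18.9 kcal/mol, the carbamoyl member's to -21.8 kcal/mol; the two differ by 2.9 kcal/mol, with the carbamoyl member the lower. The difference, the carbamoyl member's reaction energy less the phenoxy member's, is itself a reaction energy: that of a formal exchange, the carbamoyl member's reaction run forwards and the phenoxy member's run backwards. The phenoxy member's reaction energy shifts by +0.1 kcal/mol between the gas phase and the conductor-like model of toluene; the carbamoyl member's shifts by +0.1 kcal/mol: the difference stays at -2.9 kcal/mol, the same to the tenth. For 108 pairs from 88 reactions of the class, by size, reaction energies shift by 0.2 kcal/mol in the median and differences change by 0.1 kcal/mol; eight in ten differences change by no more than 0.3 kcal/mol; 81 pairs can be ranked in the gas phase, and in the conductor-like model of toluene the ranking is unchanged in 77, reversed in none and lost, as too close, in 4; this pair was itself counted. If the pair is a new one of this class, estimate the difference in the conductor-like model of toluene by the one in the gas phase; eight times out of ten the two lie within 0.3 kcal/mol; of the 81 ranked pairs the ranking survives in 77; for a single reaction energy the median shift is 0.2 kcal/mol, two times the difference's 0.1 kcal/mol or more; the accuracy of the continuum model is not what these counts test. In this pair the difference is the same to the tenth at both settings, within the rule's 0.3 kcal/mol; and the carbamoyl member keeps the lower reaction energy from the gas phase to the conductor-like model of toluene.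

How often such an estimate holds was counted on some computed cases of the class; for further cases it may hold less often.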